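Question: along which sequence of bond changes, and over what barrier, does the ring `[H]/N=[c:5]1/[o:2][cH:9]n[n:7]1C` fall apart into `C[N:7]1N=[CH:9]1` and `N=[C:5]=[O:2]`?

Start with the structures as drawn. The reactant is a five-membered ring. C5 carries an exocyclic imine nitrogen and is bonded within the ring to O2 and to N7. N7 carries a methyl group and is also bonded to the unlabelled ring nitrogen. C9 carries one hydrogen and sits between O2 and that same unlabelled nitrogen. In the products, C5 and O2 leave with the imine nitrogen as one fragment, and N7, C9 and the unlabelled nitrogen make up a three-membered ring. Three bonds carry this: C9-O2 breaks, N7-C5 breaks, and N7-C9 forms. The reacting atoms N7, C5, O2 and C9 form a ring of four atoms at the transition state.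

What would one expect from the drawing alone? The forecaster mistakenly judged N7-C5, which is in fact conjugated and stronger than the nitrogen-nitrogen bond, to be the weakest ring bond. It reasoned that stretching this bond would let C5, O2 and the imine nitrogen relax toward a linear cumulene, so that this cleavage should open the motion. The forecaster pictured N7 swinging onto C9 only after the ring had opened, and it thought that the closing of N7-C9 would push O2 off C9 in a second phase. The path was therefore expected to run in two stages through one saddle point. The forecaster reasoned that a cumulene plus a small ring with a nitrogen-nitrogen bond should be costly products, so that the transition state should sit late. The forecaster also expected a high barrier from opening the five-membered ring while closing the small one.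

Now to the calculation, with two conventions set down. For the energies, energies are given in electronic energy at B3LYP-D3(BJ)/def2-SVP in the gas phase, unless something else is named, and a barrier is counted from the minimum at the reactant end of the path. For the bonds, bond orders are Wiberg bond orders in the IAO basis.

The place to look at on the way from the reactant end is the top of the profile, where the question is how N7 stands to C9 and to C5. 15% into the stretch of the path in which the bonds change, the electronic energy at B3LYP-D3(BJ)/def2-SVP in the gas phase stands at 86.1 kcal/mol above the minimum at the reactant end of the path; N7-C9 is 1.67 Å long (bond order 0.54), C9-O2 is 1.53 Å long (0.74), N7-C5 is 1.43 Å long (0.96). As to its location, the transition state lies at 15% of the stretch of the path in which the bonds change. The blind forecast that the transition state would be late does not hold: judged by how far the bond changes have come, the transition state is early.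

How high is this point? The path's own level yields a barrier of 86.1 kcal/mol in electronic energy above the minimum at the reactant end of the path at B3LYP-D3(BJ)/def2-SVP in the gas phase. A single-point energy on the same geometries gives a barrier of 82.2 kcal/mol in electronic energy above the minimum at the reactant end of the path at ωB97M-V/def2-TZVP//B3LYP-D3(BJ)/def2-SVP in the gas phase. On the height, the blind forecast of 55.0 kcal/mol for the barrier in electronic energy above the minimum at the reactant end of the path at B3LYP-D3(BJ)/def2-SVP in the gas phase was 31.1 kcal/mol too low.

Do the three bonds change at once or in turn? Along the path N7-C9 changes before C9-O2, and along the path C9-O2 changes before N7-C5. Regarding the two bonds at N7, the blind forecast that N7-C5 would change before N7-C9 along the path does not hold: along the path N7-C5 lags behind N7-C9. The forecast that the path would run in two stages holds: the path runs in two stages through a single transition state, with no minimum between them.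

What remains is the product end, where the thing to look at is the distance of the departing C5 and O2 fragment from the closed three-membered ring. 99% into the stretch of the path in which the bonds change, the electronic energy at B3LYP-D3(BJ)/def2-SVP in the gas phase stands at 61.5 kcal/mol above the minimum at the reactant end of the path; N7-C9 is 1.40 Å long (bond order 0.99), C9-O2 is 2.60 Å long (0.02), N7-C5 is 2.20 Å long (0.14).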